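`C/[C:9]([CH3:8])=[CH:1]/[N-:5][N+:2]#[C:7]c1ccc([N+](=O)[O-])cc1`

As drawn, the nitrile carbon C7 carries a para-nitrophenyl ring and is triply bonded to N2, which bears a formal positive charge. N5, the next atom along the chain, bears a formal negative charge and is joined to the vinyl carbon C1. C1 holds one hydrogen, and the far vinyl carbon C9 holds two methyl groups; C8 is the methyl carbon that gives up H8. The step is written `C/[C:9]([CH3:8])=[CH:1]/[N-:5][N+:2]#[C:7]c1ccc([N+](=O)[O-])cc1>>C[C:9](=[CH2:8])/[CH:1]=[N:5]\[N:2]=[CH:7]\c1ccc([N+](=O)[O-])cc1`. The step drawn here, read from left to right, is a [1,6] shift of hydrogen from a methyl group, cis to the dipole on the far carbon of the vinyl group, to the nitrile carbon of an N-vinyl nitrile imine, giving an azine. This shift is one of two rival steps of this nitrile imine, and this calculation does not show it to beat the other, ring closure to a 4H-pyrazole. The drawing fixes the changes in bonding: H8-C7 forms and H8-C8 breaks. C8-C9 rises to a double bond, C1-N5 rises to a double bond, and C9-C1 drops to a single bond, while N2-C7, triple in the reactant, is drawn double in the azine.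

How high is the saddle point between these two structures, and which number deserves the name of the barrier when several kinds of energy can be quoted for one and the same saddle point? Throughout, energies are given in electronic energy at ωB97M-V/def2-TZVP//B3LYP-D3(BJ)/def2-SVP in the gas phase and a barrier is counted from the reactant at its lowest located minimum, unless something else is named. The hydrogen shift has a barrier of 26.0 kcal/mol in electronic energy above the reactant at its lowest located minimum at ωB97M-V/def2-TZVP//B3LYP-D3(BJ)/def2-SVP in the gas phase. The other kinds of energy come next, in turn, starting from this bare electronic value. Zero-point energy is the vibrational energy that a molecule keeps even in its lowest quantum state. With this term included, the step has a barrier of 23.4 kcal/mol in electronic energy with zero-point energy above the reactant at its lowest located minimum at ωB97M-V/def2-TZVP//B3LYP-D3(BJ)/def2-SVP in the gas phase. The enthalpy gives a barrier of 22.5 kcal/mol in enthalpy above the reactant at its lowest located minimum at ωB97M-V/def2-TZVP//B3LYP-D3(BJ)/def2-SVP in the gas phase. The harmonic free energy gives a barrier of 25.3 kcal/mol in free energy (harmonic, 1 atm) above the reactant at its lowest located minimum at ωB97M-V/def2-TZVP//B3LYP-D3(BJ)/def2-SVP in the gas phase. Beside this stands a direct comparison: at B3LYP-D3(BJ)/def2-SVP in the gas phase, free energy (harmonic, 1 atm) in place of electronic energy moves the barrier, counted from the reactant at its lowest located minimum, by 0.7 kcal/mol: the two values count as about the same. The treatment of the low modes gives a barrier of 24.7 kcal/mol in free energy (low modes after Grimme, 1 atm) above the reactant at its lowest located minimum at ωB97M-V/def2-TZVP//B3LYP-D3(BJ)/def2-SVP in the gas phase. A change of standard state for the harmonic treatment gives a barrier of 25.3 kcal/mol in free energy (harmonic, 1 M) above the reactant at its lowest located minimum at ωB97M-V/def2-TZVP//B3LYP-D3(BJ)/def2-SVP in the gas phase. The same change for the low-mode treatment gives a barrier of 24.7 kcal/mol in free energy (low modes after Grimme, 1 M) above the reactant at its lowest located minimum at ωB97M-V/def2-TZVP//B3LYP-D3(BJ)/def2-SVP in the gas phase.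

Where does the step lead? The shift has a -30.7 kcal/mol reaction energy in electronic energy between the minima at the two ends of the path at ωB97M-V/def2-TZVP//B3LYP-D3(BJ)/def2-SVP in the gas phase. The shift shows a -23.2 kcal/mol reaction energy in electronic energy between the minima at the two ends of the path at B3LYP-D3(BJ)/def2-SVP in the gas phase.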